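`FC(F)(F)C(F)(F)[C:4]#[C:3][CH2:5][O:6][CH:1]=[CH2:2]`

A pentafluoroethyl group sits on C4 in the reaction as drawn, `FC(F)(F)C(F)(F)[C:4]#[C:3][CH2:5][O:6][CH:1]=[CH2:2]>>FC(F)(F)C(F)(F)[C:4]([CH2:2][CH:1]=[O:6])=[C:3]=[CH2:5]`.

The step drawn here, read from left to right, is a propargyl Claisen-type [3,3]-sigmatropic rearrangement to an allene.

What does the reactant hold? It is an ether, and its oxygen, O6, carries two different carbon arms. One arm is a vinyl group: C1 is bonded to O6 and bears one hydrogen, and C2 is a methylene end joined to C1 by a double bond. The other arm is a propargyl chain: C5 is a methylene bonded to O6 and to C3, and C3 is joined to C4 by a triple bond. C3 bears no further group. C4 bears the pentafluoroethyl group, a chain of two carbons with five fluorine atoms.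

Which atoms take part? The reacting atoms run as one chain through the reactant: C2, C1, O6, C5, C3, C4. C2 and C4 are its two ends. At the saddle point these six atoms form a ring.

Which bonds are made and broken? C2-C4 forms, a new carbon-carbon bond between the two ends of the chain. O6-C5 breaks, at the middle of the chain.

What becomes of the bonds between them? C1-O6 rises to a double bond. C5-C3 rises to a double bond. C2-C1 drops to a single bond. C3-C4, a triple bond in the reactant, is a double bond in the product.

What is new in the product? C1 and O6 now make an aldehyde group, with C1 still bearing its hydrogen. C4, C3 and C5 now make an allene with a methylene end at C5. C4 bears the pentafluoroethyl group and the methylene C2, which links the allene to the aldehyde.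

Both barriers count from the reactant at its lowest located minimum, at B3LYP-D3(BJ)/def2-SVP, with geometries and harmonic frequencies of that level, as an ideal gas at 298.15 K and 1 atm; in this class one molecule passes through the saddle point. A Gibbs free energy of activation adds to the electronic barrier the changes in zero-point energy, thermal enthalpy and, times minus the temperature, entropy. The barrier goes from 24.1 kcal/mol in electronic energy to 25.5 kcal/mol in free energy: by +1.4 kcal/mol. One molecule keeps its translation and nearly all its rotation: the entropy term alone comes to +3.1 kcal/mol. In the 177 reactions counted for this class the median correction is -0.6 kcal/mol, four in five from -1.4 kcal/mol to +0.5 kcal/mol; here it lies over that range. What to try on a further reaction of the class: take off 0.6 kcal/mol, allow a margin of 1.1 kcal/mol; at least four cases in five stayed inside that. What the median correction gives here, 23.5 kcal/mol, misses the computed 25.5 kcal/mol by 2.0 kcal/mol: outside the margin.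

How often such an estimate holds was counted on some computed cases of the class; for further cases it may hold less often.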